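Which bonds have to be made, and which broken, in `Fc1ccc([C:5]#[N+:1][O-:8])cc1.C[C:9]#[C:3]CO>>C[c:9]1[c:5](-c2ccc(F)cc2)[n:1][o:8][c:3]1CO`? The step drawn here, read from left to right, is a 1,3-dipolar cycloaddition of a nitrile oxide to an alkyne. Count with me: you make two new bonds, C5-C9 and O8-C3, and you find no bond drawn as breaking. What are the two molecules? On the left you have the nitrile oxide, in which C5 is triply bonded to N1, N1 carries the formal plus charge, and O8, bonded to N1, carries the formal minus charge. C5 also holds a benzene ring, and that ring has a fluorine in the para position. Its partner is the alkyne, a chain of four carbons with the triple bond between C9 and C3. What sits at those two carbons? C9 bears a methyl group, C3 bears a hydroxymethyl group, and neither carbon has a hydrogen of its own. Now compare the two sides of the drawing. C5-N1 is triple on the left and double on the right, and C9-C3 is likewise triple on the left and double on the right. At the saddle point, the reacting atoms form a ring of five. And what do you have on the right? You have an isoxazole, whose ring is made up of O8, N1, C5, C9 and C3. The zero of every barrier is the separated molecules; every barrier here is an electronic energy at B3LYP-D3(BJ)/def2-SVP; nothing was optimised in a solvent model: the gas-phase geometries are kept, and the energy in such a model is computed on them as they are. This step has a barrier of 8.8 kcal/mol in the gas phase and one of 10.3 kcal/mol in a conductor-like polarizable continuum model of toluene: the change of medium shifts the barrier by +1.5 kcal/mol. Across the 285 steps counted in this class, the median of the shifts is +1.1 kcal/mol, and +0.6 kcal/mol to +1.6 kcal/mol is the span of eight in ten; this step, itself counted, lies within that span. With a further step of the class in view, to get the barrier in the conductor-like model of toluene, add 1.1 kcal/mol to the one in the gas phase, the margin being 0.5 kcal/mol (so far does the span reach from its median); no error of a continuum model is in that margin, only the spread of the shift. This step's barrier by the rule is 8.8 kcal/mol plus 1.1 kcal/mol, which is 9.9 kcal/mol; the barrier computed in the conductor-like model of toluene is 10.3 kcal/mol; the gap, 0.4 kcal/mol, lies inside the margin; without the 1.1 kcal/mol of the rule the gap is 1.5 kcal/mol.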